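`CC(=O)/[CH:9]=[N+:7](/C)[O-:6].C1COC(C[C:8]#[CH:4])O1`

The acetyl group sits directly on C9 of `CC(=O)/[CH:9]=[N+:7](/C)[O-:6]`. C9 is double-bonded to N7, which bears the positive formal charge, a methyl group and O6 with its negative formal charge. In `C1COC(C[C:8]#[CH:4])O1` the triple bond runs between C8 and C4. C4 is the terminal carbon and carries a hydrogen, whereas C8 carries a methylene group, and that methylene leads on to a five-membered ring with two oxygens.

Which atoms of the one can meet which atoms of the other? C9 and O6 are the two ends that must bond to the triple bond, and either end may take either carbon. One way is drawn as `CC(=O)/[CH:9]=[N+:7](/C)[O-:6].C1COC(C[C:8]#[CH:4])O1>>CC(=O)[C@H:9]1[N:7](C)[O:6][C:8](CC2OCCO2)=[CH:4]1`: C9-C4 forms and O6-C8 forms, giving `CC(=O)[C@@H:9]1[CH:4]=[C:8](CC2OCCO2)[O:6][N:7]1C`, with the side chain on the carbon next to O6. This is the path named substituted carbon at oxygen. On the other way C9-C8 forms and O6-C4 forms, giving `CC(=O)[C@@H:9]1[C:8](CC2OCCO2)=[CH:4][O:6][N:7]1C`, with the side chain on the carbon next to C9. This is the substituted carbon at carbon path. On each of them C9-N7 drops to a single bond and C4-C8 drops to a double bond.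

What would one expect from the structures alone? The forecaster reasoned that the acetyl group on C9 would pull electron density out of the dipole. The forecaster reasoned that the occupied orbital of the alkyne would pair with the empty orbital of the dipole. It reasoned that the larger lobes of these orbitals would lie on C9 and C4, and that matching them would join C9 to C4 and O6 to C8. The forecaster argued that this bonding would also keep the acetyl group away from the side chain. The forecaster expected that the substituted carbon at oxygen path would have the lower barrier, and that the gap between the two would be clear.

Here the level is ωB97M-V/def2-TZVP//B3LYP-D3(BJ)/def2-SVP in the gas phase, energies are told in electronic energy and a barrier is measured from the separated molecules, save where something else is named. As for the ordering of the two barriers, the blind forecast that the substituted carbon at oxygen path would have the lower barrier holds: the barrier in electronic energy above the separated molecules at ωB97M-V/def2-TZVP//B3LYP-D3(BJ)/def2-SVP in the gas phase on the substituted carbon at carbon path, 11.3 kcal/mol, is higher than that on the substituted carbon at oxygen path, 10.2 kcal/mol. The blind forecast of 2.5 kcal/mol for the gap by which the substituted carbon at oxygen path would lie below the other, both barriers taken in electronic energy above the separated molecules at ωB97M-V/def2-TZVP//B3LYP-D3(BJ)/def2-SVP in the gas phase, came out 1.4 kcal/mol too large, which counts as a hit.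

What do the two saddle points look like? At both transition states the reacting atoms form a ring of five atoms, and the acetyl group on C9 is s-trans. The bond orders are of Wiberg's kind, in the IAO basis and the charges are IAO charges, at B3LYP-D3(BJ)/def2-SVP. The calculation has C9-C4 at 2.13 Å and O6-C8 at 2.16 Å at the transition state of the substituted carbon at oxygen path. On the rival side the optimised structure has C9-C8 at 2.25 Å and O6-C4 at 2.00 Å at the transition state of the substituted carbon at carbon path. O6-C4 and C9-C8 are about equally far along at the transition state of the substituted carbon at carbon path. On position along the path, the transition state is early in both paths.

With both saddle points in hand, the two barriers can be set side by side. The substituted carbon at oxygen path is favoured over the substituted carbon at carbon path, of the paths computed, and the barrier in electronic energy above the separated molecules at ωB97M-V/def2-TZVP//B3LYP-D3(BJ)/def2-SVP in the gas phase of the substituted carbon at carbon path lies 1.1 kcal/mol above that of the substituted carbon at oxygen path.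

Do the products differ as well? The two products hold the same atoms and differ in the place of the side chain on the new ring. The reaction energy in electronic energy between the separate, relaxed molecules of the two sides at ωB97M-V/def2-TZVP//B3LYP-D3(BJ)/def2-SVP in the gas phase on the substituted carbon at oxygen path, -52.5 kcal/mol, is lower than that on the substituted carbon at carbon path, -51.2 kcal/mol. The level that supplied the geometries gives a second reading of the barriers. The barrier in electronic energy above the separated molecules at B3LYP-D3(BJ)/def2-SVP in the gas phase on the substituted carbon at oxygen path, 5.6 kcal/mol, and that on the substituted carbon at carbon path, 5.6 kcal/mol, are about the same.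

What differs in the charges at the saddle points? Start at C9, the carbon that bears the acetyl group on both paths. The charge on C9 at the transition state of the substituted carbon at oxygen path, -0.08 e, and that at the transition state of the substituted carbon at carbon path, -0.09 e, are about the same. The oxygen end comes next. The charge on O6 at the transition state of the substituted carbon at oxygen path, -0.44 e, is more negative than that at the transition state of the substituted carbon at carbon path, -0.39 e. Does the charge on O6 go along with the barrier here? In this pair the lower barrier in electronic energy above the separated molecules at ωB97M-V/def2-TZVP//B3LYP-D3(BJ)/def2-SVP in the gas phase goes with the more negative charge on O6 at the transition state.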